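I start from the drawing: `C/[CH:7]=[CH:9]/[CH:8]=[CH:2]/CO.CC(=O)[C:5]#[CH:4]>>CC(=O)[C:5]1=[CH:4][C@@H:7](C)[CH:9]=[CH:8][C@H:2]1CO`. C7 carries a methyl group. C2 carries a hydroxymethyl group. C9 and C8 sit between them, and each carries one hydrogen. On the other partner, C5 carries the acetyl group and C4 carries one hydrogen. C7-C4 forms. C2-C5 forms. So two bonds form, and the product holds a new six-membered ring. C7-C9 drops to a single bond. C8-C2 drops to a single bond. C9-C8 rises to a double bond. C4-C5 is a triple bond on the left and a double bond on the right. As drawn, from left to right, this step is a Diels-Alder reaction with an alkyne as the dienophile. Turning an acyl group about its bond to the alkyne carbon can give more than one saddle point, and only one of them is given here, so its barrier is not shown to be the lowest; in a check of twelve reactions of ester and ketone alkynes (b3lyp-d3bj with def2-svp, three starts each, one group turned) two or three were found, the next about as high as the lowest on ten.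

Now I fix the structures. The saddle point and the minima on both sides were optimised at B3LYP-D3(BJ)/def2-SVP, in the gas phase. At that saddle point the reacting atoms form a ring of six atoms: C7, C9, C8, C2, C5 and C4. Every other level is a single point on those structures. What does each change of level do to the barrier? How high is the barrier at each level? What reaction energy does each level give? What follows is electronic energy at B3LYP-D3(BJ)/def2-SVP in the gas phase, with each barrier counted from the separated molecules, wherever nothing else is named.

I take the shifts ahead of the barriers. I begin with B3LYP/6-31G(d). In electronic energy in the gas phase, the change from B3LYP-D3(BJ)/def2-SVP to B3LYP/6-31G(d)//B3LYP-D3(BJ)/def2-SVP raises the barrier, counted from the separated molecules, by 9.6 kcal/mol. Next is B3LYP/def2-SVP, where the dispersion term is the one difference. At B3LYP-D3(BJ)/def2-SVP, in electronic energy, the D3(BJ) dispersion term lowers the barrier, counted from the separated molecules, by 10.3 kcal/mol. I keep the dispersion term now and change the basis set, which brings me to B3LYP-D3(BJ)/6-31G(d). In electronic energy in the gas phase, the change from B3LYP-D3(BJ)/def2-SVP to B3LYP-D3(BJ)/6-31G(d)//B3LYP-D3(BJ)/def2-SVP moves the barrier, counted from the separated molecules, by 0.7 kcal/mol: the two values count as about the same. Then I go to B3LYP-D3(BJ)/def2-TZVP. In electronic energy in the gas phase, the change from B3LYP-D3(BJ)/def2-SVP to B3LYP-D3(BJ)/def2-TZVP//B3LYP-D3(BJ)/def2-SVP raises the barrier, counted from the separated molecules, by 3.9 kcal/mol.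

Now the barriers themselves, with the geometry's own level at the head. With the saddle point and the minima on both sides kept as optimised at B3LYP-D3(BJ)/def2-SVP, the barrier in electronic energy above the separated molecules in the gas phase comes to 6.9 kcal/mol at B3LYP-D3(BJ)/def2-SVP, 16.5 kcal/mol at B3LYP/6-31G(d), 17.2 kcal/mol at B3LYP/def2-SVP, 6.2 kcal/mol at B3LYP-D3(BJ)/6-31G(d) and 10.8 kcal/mol at B3LYP-D3(BJ)/def2-TZVP.

That leaves the two ends of the step, product against reactants. I begin with a reaction energy that comes to -70.2 kcal/mol between the separate, relaxed molecules of the two sides, in electronic energy at B3LYP-D3(BJ)/def2-SVP in the gas phase. Next comes a reaction energy that comes to -60.2 kcal/mol between the separate, relaxed molecules of the two sides, in electronic energy at B3LYP/6-31G(d)//B3LYP-D3(BJ)/def2-SVP in the gas phase. Then I have a reaction energy that comes to -60.0 kcal/mol between the separate, relaxed molecules of the two sides, in electronic energy at B3LYP/def2-SVP//B3LYP-D3(BJ)/def2-SVP in the gas phase. After that stands a reaction energy that comes to -70.4 kcal/mol between the separate, relaxed molecules of the two sides, in electronic energy at B3LYP-D3(BJ)/6-31G(d)//B3LYP-D3(BJ)/def2-SVP in the gas phase. The set closes with a reaction energy that comes to -61.5 kcal/mol between the separate, relaxed molecules of the two sides, in electronic energy at B3LYP-D3(BJ)/def2-TZVP//B3LYP-D3(BJ)/def2-SVP in the gas phase.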